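A: In `n1nc(cn1C[C@H]1[C@H](O)[C@H](O)CN1)CNC(c1ccc(cc1)-[c:3]1[n:6][n:4][c:5](C)[n:10][n:2]1)=O.C1[CH:7]=[CH:11]C1>>[C@@H:11]12CC[C@@H:7]1[C@@:3]1(c3ccc(C(NCc4cn(nn4)C[C@H]4[C@@H]([C@H](O)CN4)O)=O)cc3)[N:2]=[N:10][C@@:5]2([N:4]=[N:6]1)C` the forecaster thought that the tetrazine ring of the substrate would be the electron-poor partner. The forecaster was given the structures, the changing bonds, the method and the questions, and no number.

B: What does the drawing itself give us?

A: In kind, the step is a cycloaddition of an alkene to a tetrazine, as far as the bicycle that still holds nitrogen.

B: Read the atoms for me.

A: C3 carries the aryl ring with its para amide, and C5 carries the methyl group. C7 and C11 are the two alkene carbons of the four-membered ring. C3-C7 and C5-C11 form. N4-N6 and N2-N10 are drawn as double bonds in the product, while C7-C11 and the four C-N bonds at C3 and C5 drop to single bonds.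

B: What roles did the forecaster give the two molecules?

A: It pictured the ring as the diene through C3 and C5, and it pictured the alkene as the dienophile through C7 and C11.

B: What did it make of the four-membered ring?

A: The forecaster reasoned that this ring would raise the energy of the alkene. It thought that the alkene carbons would pyramidalize more easily. It expected the barrier to fall beneath that of an ordinary alkene.

B: And the substituents on the tetrazine?

A: The forecaster reasoned that the methyl group would slightly lower the electrophilicity of the ring. It expected the aryl ring to withdraw mildly. It also expected part of that conjugation to be given up as C3 pyramidalized. The forecaster concluded that the pair would be moderately reactive.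

B: Did the kind of energy enter its estimate?

A: The forecaster reasoned that dispersion attraction in the approach would pull the value down. It argued that a purely electronic value would include no entropy penalty.

B: What about the two forming bonds?

A: The forecaster expected both to be long at an early transition state. It reasoned that any difference between them should come from the two ring substituents alone. It thought that C3 would resist pyramidalizing because of its conjugation with the aryl ring. It expected C5 to lose no conjugation on pyramidalizing. The forecaster concluded that C5-C11 would be slightly shorter than C3-C7.

B: Then let us have the calculation. How high does the barrier lie?

A: Barriers are counted from the isolated molecules, as gas-phase electronic energy. Behind both geometries and energies stands OrbMol v2, a neural network potential. The potential was fitted to ωB97M-V with def2-TZVPD. Energies and geometries both include a correction from a small network taught on related steps at the potential's target DFT level. The calculation arrives at an 8.5 kcal/mol barrier. The blind guess of 11.0 kcal/mol for the barrier came out 2.5 kcal/mol too high. A single starting conformer stands behind the barrier.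

B: And the two sides against each other?

A: The step has a -29.5 kcal/mol reaction energy between the separated, relaxed molecules of both sides.

B: What do the bonds look like at the saddle point?

A: Wiberg bond orders and charges are those of GFN2-xTB. The forming bonds show C3-C7 with a bond order of 0.27 in the transition state and C5-C11 with a bond order of 0.31. The alkene bond shows C7-C11 with a bond order of 1.52. The ring bonds around C3 show N6-C3 with a bond order of 1.24 and C3-N2 with a bond order of 1.23. Those around C5 show C5-N4 with a bond order of 1.24 and C5-N10 with a bond order of 1.23. The nitrogen-nitrogen links show N4-N6 with a bond order of 1.53 and N2-N10 with a bond order of 1.54.

B: And the lengths of the new bonds?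

A: The finished bonds show C3-C7 measuring 1.55 Å at the product end and C5-C11 measuring 1.54 Å at the end of the path. Then comes C3-C7 measuring 2.18 Å at the transition state. The forecast of 2.27 Å for C3-C7 proved 0.09 Å too long.

B: And the bond at the methyl carbon?

A: That bond has a C5-C11 separation of 2.12 Å at the saddle point. The guess of 2.22 Å for C5-C11 lay 0.10 Å too long.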